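Start where nothing has yet changed: two molecules side by side, `C=N[N:2]=[CH2:7]` and `N[CH:1](O)[CH3:8]`. What has to be known about them? In the azine, N2 is doubly bonded to the methylene carbon C7. In the amino alcohol, C1 carries an amino group, a hydroxyl group, the hydrogen H1 and the methyl carbon C8, and H8 is one of the hydrogens on C8.

The products are `N[C:1](O)=[CH2:8]` and `C=N[NH:2][CH3:7]`. Reading them against the reactants tells which bonds are involved. C1-H1 breaks and C8-H8 breaks. H1-N2 forms and H8-C7 forms. C1-C8 rises to a double bond, and C7-N2 drops to a single bond. Two hydrogens leave neighbouring carbons and arrive at the two ends of a double bond, and the reacting atoms form a ring of six at the transition state.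

The drawings leave several things open. Do the two hydrogens travel together or one after the other? Where on the path is the top? How high is it?

Any answer needs agreed terms. For the energies, unless something else is named, an energy here is an electronic energy at B3LYP-D3(BJ)/def2-SVP in the gas phase, and a barrier is counted from the complex of the two partners. For the bonds, by bond order is meant the Wiberg bond order in the IAO basis, by charge the IAO charge.

Now to the path itself. The thing to look at near the reactant end is how close each hydrogen stands to its new partner, and what its old bond still holds: at 24% of the stretch of the path in which the bonds change the electronic energy at B3LYP-D3(BJ)/def2-SVP in the gas phase is 27.0 kcal/mol above the complex of the two partners, with H8-C7 at 1.99 Å (bond order 0.05), H1-N2 at 1.61 Å (0.11), C8-H8 at 1.12 Å (0.92), C1-H1 at 1.09 Å (0.82).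

Next comes the question of sequence, asked of the two hydrogens. The calculation finds that along the path H8-C7 lags behind H1-N2. On the side of the bonds given up, along the path C8-H8 lags behind C1-H1. Can that be pinned to places on the path? For the nitrogen end, H1-N2 reaches half of its change at 55% of the stretch of the path in which the bonds change. For the carbon end, H8-C7 reaches half of its change at 74% of that stretch. Is there a pause between the two transfers? In the calculation, along the path the bonds change in one stage.

Where, then, is the top? Here the transition state lies at 64% of the stretch of the path in which the bonds change. The height of that point comes out as a 48.7 kcal/mol barrier in electronic energy above the complex of the two partners at B3LYP-D3(BJ)/def2-SVP in the gas phase. How firm is such a number? On the same geometries, a second level of theory yields a 61.3 kcal/mol barrier in electronic energy above the complex of the two partners at ωB97M-V/def2-TZVP//B3LYP-D3(BJ)/def2-SVP in the gas phase.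

What remains is the product end, where the check is whether both hydrogens sit on their new atoms and what is left of the bonds to C1 and C8: at 99% of the stretch of the path in which the bonds change the electronic energy at B3LYP-D3(BJ)/def2-SVP in the gas phase is 16.6 kcal/mol above the complex of the two partners, with H8-C7 at 1.10 Å (bond order 0.88), H1-N2 at 1.01 Å (0.86), C8-H8 at 1.85 Å (0.07), C1-H1 at 1.84 Å (0.05).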